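The forecaster's first thought on seeing these two structures was that the nitrogen on the alkene should leave that alkene strongly activated. The step is drawn as `c1ccc([N+:1](=[CH2:2])[O-:6])cc1.CN(C)[CH:7]=[CH2:5]>>CN(C)[C@H:7]1[CH2:2][N:1](c2ccccc2)[O:6][CH2:5]1`. The step drawn here, read from left to right, is a 1,3-dipolar cycloaddition of a nitrone to an alkene. Partner A is `[CH2:2]=[N+:1]([O-:6])c1ccccc1`, which bears N1, C2 and O6, and partner B is `[CH2:5]=[CH:7]N(C)C`, which bears C5 and C7.

The drawing alone tells a good deal. Two bonds form, C2-C7 and O6-C5, and a five-membered ring closes through N1, C2, C7, C5 and O6. C2-N1 drops to a single bond, and C7-C5 drops to a single bond as well. The dimethylamino group stays on C7 and the phenyl group stays on N1.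

The forecaster reasoned that the nitrogen lone pair should push electron density onto C5 and that C2 should be the electrophilic end of partner A. The forecaster judged that joining C2 to C7 would be the less favorable pairing. The activation of partner B and that poorer pairing should pull the barrier in opposite directions, and the forecaster inferred its figure from that balance. The forecaster expected C2-C7 to be the more advanced of the two forming bonds. Carbon-carbon bonding should be the stronger driving interaction, and the forecaster mistakenly took C7 to be the more easily attacked because it carries the nitrogen, though in an enamine an electrophile attacks the far carbon, C5, more easily. O6-C5 should trail, with a length to match. Both forming bonds should still be stretched and the two partners should stay close to their own shapes, so the transition state should be early.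

A chemist planning this step wants three things from the calculation: the shape at the top of the climb, the price of reaching it, and how far the bonds have got by then.

The calculation locates a saddle point with a single imaginary frequency of 435i cm-1. The path has a single stage. Start with the carbon-carbon bond. The optimised structure has C2-C7 measuring 2.18 Å at the transition state. The forecast of 2.15 Å for C2-C7 was 0.03 Å too short, which counts as a hit. The finished ring carries C2-C7 measuring 1.56 Å at the product end of the path. Next comes the carbon-oxygen bond, with O6-C5 measuring 2.08 Å at the transition state. The forecast of 2.35 Å for O6-C5 was 0.27 Å too long. In the finished ring the calculation has O6-C5 measuring 1.42 Å at the product end of the path.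

The orbitals of the separate molecules are worth a glance before the energies. Partner B brings the HOMO of partner B at -5.3 eV at B3LYP-D3(BJ)/def2-SVP, and partner A brings the LUMO of partner A at -1.6 eV at B3LYP-D3(BJ)/def2-SVP. The gap from the HOMO of partner A to the LUMO of partner B at B3LYP-D3(BJ)/def2-SVP, 7.2 eV, is larger than the gap from the HOMO of partner B to the LUMO of partner A at B3LYP-D3(BJ)/def2-SVP, 3.7 eV.

Now to the price. The level is ωB97M-V/def2-TZVP//B3LYP-D3(BJ)/def2-SVP in the gas phase, the energies are given in enthalpy and a barrier is counted from the separated molecules, unless something else is named. Bending the two molecules into their saddle-point shapes has its cost: the electronic distortion energy of partner A at B3LYP-D3(BJ)/def2-SVP in the gas phase, 15.0 kcal/mol, is larger than that of partner B, 10.0 kcal/mol. Once in place, the pair has an electronic interaction energy of -13.4 kcal/mol between the two distorted partners at the transition state at B3LYP-D3(BJ)/def2-SVP in the gas phase. The ring at the end of the path comes with a reaction energy of -28.3 kcal/mol at ωB97M-V/def2-TZVP//B3LYP-D3(BJ)/def2-SVP in the gas phase, in enthalpy, between the separate, relaxed molecules of the two sides.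

What about the climb itself? One way to state it is an 11.7 kcal/mol barrier at B3LYP-D3(BJ)/def2-SVP in the gas phase, in electronic energy, above the separated molecules. The surroundings get a look too. Going from the gas phase to the SMD (solvation model based on density) continuum model of acetonitrile at B3LYP-D3(BJ)/def2-SVP, in electronic energy, raises the barrier, counted from the separated molecules, by 2.4 kcal/mol. Going from the gas phase to the SMD (solvation model based on density) continuum model of toluene at B3LYP-D3(BJ)/def2-SVP, in electronic energy, raises the barrier, counted from the separated molecules, by 1.7 kcal/mol. The choice of method gets its own check. On the geometries optimised at B3LYP-D3(BJ)/def2-SVP, the saddle point's and those of the minima on both sides, the barrier in enthalpy above the separated molecules in the gas phase comes to 12.4 kcal/mol at B3LYP-D3(BJ)/def2-SVP, 17.3 kcal/mol at B3LYP-D3(BJ)/def2-TZVP, 19.0 kcal/mol at M06-2X/def2-TZVP, 15.4 kcal/mol at ωB97X-D/def2-SVP and 18.6 kcal/mol at ωB97M-V/def2-TZVP. The blind forecast of 14.0 kcal/mol for the barrier in enthalpy above the separated molecules at ωB97M-V/def2-TZVP//B3LYP-D3(BJ)/def2-SVP in the gas phase was 4.6 kcal/mol too low.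

That leaves the question of how far the bonds have got at the top. For this, the bond orders are of Wiberg's kind, in the IAO basis and the charges are IAO charges, at B3LYP-D3(BJ)/def2-SVP. The two new bonds show C2-C7 with a bond order of 0.41 at the transition state and O6-C5 with a bond order of 0.38. The bonds of the starting molecules stand at C2-N1 with a bond order of 1.29, C7-C5 with a bond order of 1.42 and N1-O6 with a bond order of 1.20. The two forming bonds have made 41% of their change in bond order on average. C2-C7 and O6-C5 are about equally far along at the transition state. The blind forecast that the transition state would be early does not hold: the transition state is central.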